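`CC/[CH:6]=[CH:8]/[CH2:5][CH2:9]/[CH:1]=[CH:4]/C>>CC[C@H:6]([C@@H:4](C)[CH:1]=[CH2:9])[CH:8]=[CH2:5]`

`C/[CH:4]=[CH:1]/[CH2:9][CH2:5]/[CH:8]=[CH:6]/C(N)=O>>C[C@@H:4]([CH:1]=[CH2:9])[C@@H:6](C(N)=O)[CH:8]=[CH2:5]`

Read from left to right, both reactions drawn here are of one class: each is a Cope rearrangement.

The ethyl member and the carbamoyl member share one reacting core: a chain of six carbons running C6, C8, C5, C9, C1, C4, with a double bond at each end, C8-C6 and C4-C1, and two methylene carbons, C5 and C9, joined by a single bond in the middle. Both double bonds are drawn trans, and C4 carries a methyl group in each molecule. The same bonds change in both reactions. C4-C6 forms, joining the two ends of the chain, and C9-C5 breaks at its centre. C1-C9 rises to a double bond, C5-C8 rises to a double bond, C4-C1 drops to a single bond and C8-C6 drops to a single bond. The one difference lies on C6, an atom that gains a bond: the ethyl member has an ethyl group there, and the carbamoyl member has a carbamoyl group, attached through its carbonyl carbon. Each product is an open chain with a double bond at each end, C1-C9 and C5-C8. At its centre, C4 bears the methyl group and a vinyl group, and C6 bears a vinyl group and the ethyl or carbamoyl group.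

One set of geometries, from B3LYP-D3(BJ)/def2-SVP, serves both levels; the zero of both barriers is the reactant at its lowest located minimum; all barriers here are electronic energies in the gas phase; no lower barrier is named where the two lie within 1.0 kcal/mol.

The barriers at M06-2X/def2-TZVP are 39.1 kcal/mol for the ethyl member and 36.4 kcal/mol for the carbamoyl member, a gap of 2.7 kcal/mol with the carbamoyl member as the lower.

At ωB97M-V/def2-TZVP one finds a barrier of 40.9 kcal/mol for the ethyl member and of 38.4 kcal/mol for the carbamoyl member, a gap of 2.5 kcal/mol with the carbamoyl member as the lower.

Set against M06-2X/def2-TZVP, ωB97M-V/def2-TZVP moves the ethyl member's barrier by +1.8 kcal/mol and the carbamoyl member's by +2.0 kcal/mol; with its sign, as the carbamoyl member's barrier less the ethyl member's, the gap reads -2.7 kcal/mol and then -2.5 kcal/mol: a move of 0.2 kcal/mol.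

Across 249 counted pairs of 192 reactions in this class, barriers move by 2.4 kcal/mol in the median, gaps by 0.3 kcal/mol, each taken without its sign; in eight of ten pairs the gap moves by 0.5 kcal/mol at most; among the 147 pairs with a called gap at M06-2X/def2-TZVP the order is the same at ωB97M-V/def2-TZVP for 133, the other way round for none and too close to call for 14; the count takes in this pair too.

As for a further pair of this class, take the gap at M06-2X/def2-TZVP as the estimate of the gap at ωB97M-V/def2-TZVP, usually to within 0.5 kcal/mol; a barrier by itself moves by 2.4 kcal/mol in the median, at least twice as far as a gap (0.3 kcal/mol); none of these numbers says how accurate either level is.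

This pair's own move of the gap, 0.2 kcal/mol, lies within the 0.5 kcal/mol that covers eight cases of ten; the order of the two holds, with the carbamoyl member the lower at M06-2X/def2-TZVP as at ωB97M-V/def2-TZVP.

How often such an estimate holds was counted on some computed cases of the class; for further cases it may hold less often.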